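`C[C:9](=O)[O:8]/[C:6](C)=[C:2](/C=O)[C:7](C(F)(F)F)=[O:1]>>C[C:9](=O)[O:1]/[C:7](C(F)(F)F)=[C:2](/C=O)[C:6](C)=[O:8]`

`C[C:9](=O)[O:8]/[C:6](C)=[C:2](/Br)[C:7](C(F)(F)F)=[O:1]>>C[C:9](=O)[O:1]/[C:7](C(F)(F)F)=[C:2](/Br)[C:6](C)=[O:8]`

Taken from left to right as drawn, each of the two reactions is a 1,5-shift of an acyl group between the two oxygens of an enol ester of a 1,3-dicarbonyl compound.

The formyl member and the bromo member share one frame: a chain of three carbons, C6, C2 and C7, with a methyl group on C6, a trifluoromethyl group on C7 and an acetyl group whose carbonyl carbon is C9. On the left-hand side of each reaction stands an enol acetate: the acetyl group sits on O8, O8 sits on C6, and C7 carries O1 as a trifluoromethyl ketone. On the right-hand side stands the other enol acetate of the same chain: the acetyl group sits on O1, O1 sits on C7, and C6 carries O8 as a methyl ketone. The right-hand side has a bond that the left-hand side lacks: O1-C9 forms. O8-C9 breaks. Within the chain and its two oxygens, C7-C2 rises to a double bond and C6-O8 rises to a double bond, while O1-C7 drops to a single bond and C2-C6 drops to a single bond. The one group that differs stands on C2: a formyl group in the formyl member, a bromine atom in the bromo member. C2 is itself an atom whose bonds change, so on each side the group sits directly on such an atom. C6 and C7 flank it, O1 and O8 lie one atom further off, and C9 lies further off again.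

For both members the reaction energy is taken between the reactant and the product, each at its lowest located minimum, right-hand side less left-hand side; only the level changes; the reaction energies stay electronic and in the gas phase; reaction energies are ranked with their signs, the more negative being the lower, and not ranked at 1.0 kcal/mol or less apart; the four numbers rest on the structures optimised at B3LYP-D3(BJ)/def2-SVP. At M06-2X/def2-TZVP the reaction energy of the formyl member is 0.7 kcal/mol and that of the bromo member 0.2 kcal/mol: too close to call, the difference being 0.5 kcal/mol. At ωB97M-V/def2-TZVP, 0.8 kcal/mol is computed as the reaction energy of the formyl member, -0.3 kcal/mol as that of the bromo member: a difference of 1.1 kcal/mol, and the bromo member lies lower. The difference, the bromo member's reaction energy less the formyl member's, is itself a reaction energy: that of a formal exchange, the bromo member's reaction run forwards and the formyl member's run backwards. Between M06-2X/def2-TZVP and ωB97M-V/def2-TZVP the shifts in reaction energy are +0.1 kcal/mol for the formyl member, -0.5 kcal/mol for the bromo member; the difference was -0.5 kcal/mol and becomes -1.1 kcal/mol: a change of 0.6 kcal/mol. For 310 counted pairs from 234 reactions of the class, signs aside, the median is 0.1 kcal/mol for a reaction energy's shift and 0.2 kcal/mol for a difference's change, and 0.3 kcal/mol bounds the change in eight pairs out of ten; a lower member can be named at M06-2X/def2-TZVP in 93 pairs: at ωB97M-V/def2-TZVP the same member is lower in 84, the other in none, and the call is too close in 9; the pairs counted for the class include this pair. Looking ahead to the next pair of this class, the difference at ωB97M-V/def2-TZVP can be put equal to the one at M06-2X/def2-TZVP, a rule that is off by 0.3 kcal/mol or less eight times out of ten; the ranking is kept in 84 of 93 ranked pairs; here the difference is no steadier than a single reaction energy, whose median shift is 0.1 kcal/mol against 0.2 kcal/mol; the 0.3 kcal/mol reflects how the differences scatter, not how accurate either level is. Held against that rule, this pair's difference changes by 0.6 kcal/mol, outside the rule's 0.3 kcal/mol; at M06-2X/def2-TZVP no lower member can be named, while at ωB97M-V/def2-TZVP the bromo member lies lower.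

How often such an estimate holds was counted on some computed cases of the class; for further cases it may hold less often.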